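`[H]/N=[C:5](\N)[O:4]N.C[CH:1]=[CH2:3]`

The bonds at issue, C3-C5, C1-O4 and C5-O4, are read off the drawn reaction `[H]/N=[C:5](\N)[O:4]N.C[CH:1]=[CH2:3]>>[H]/N=[C:5](\N)[CH2:3][C@H:1](C)[O:4]N`. The bonds that change in this step: a carbon-carbon bond forms, a carbon-oxygen bond forms, a carbon-oxygen bond breaks and a carbon-carbon double bond becomes a single bond; the members of its class, steps that start from two molecules, drawn from a public data set and recomputed here, share this pattern. Of a structure only the changing bonds, and which of them have an atom in common, decide on membership; 10 non-hydrogen atoms is the largest member's size. One reactant is built around C5, a carbon that carries three heteroatoms: a doubly bonded imine nitrogen with one hydrogen, a singly bonded amino nitrogen, and O4. O4 links C5 to a terminal amino group through a nitrogen-oxygen single bond. The other reactant is propene: C1 and C3 share the double bond, C1 carries the methyl group and one hydrogen, and C3 is the methylene end. The two molecules become joined by two new bonds: C3-C5 forms at the methylene end, and C1-O4 forms at the substituted alkene carbon. C5-O4 breaks in the same step, and C1-C3 drops to a single bond. At the saddle point the reacting atoms C1, C3, C5 and O4 form a ring of four atoms. The product is an amidine in which C5 now bears the methylene group C3 in place of O4, while C1 is a stereocentre bearing the methyl group, one hydrogen, C3 and the aminooxy group through O4. Barriers from the separated molecules, in electronic energy, in the gas phase, on geometries optimised at B3LYP-D3(BJ)/def2-SVP. Between M06-2X/def2-TZVP and ωB97M-V/def2-TZVP this step's barrier moves by -2.5 kcal/mol: from 64.3 kcal/mol to 61.8 kcal/mol. In its class, 179 steps computed alike, the same change comes to -2.8 kcal/mol in the median and to between -4.1 kcal/mol and -1.7 kcal/mol in eight of ten: this step lies inside that span. For a next step computed alike expect the barrier at ωB97M-V/def2-TZVP within 1.3 kcal/mol of its barrier at M06-2X/def2-TZVP plus the class's median: it held in eight of ten or more of these steps. If nothing is added, this step's barrier at M06-2X/def2-TZVP is 2.5 kcal/mol off the one at ωB97M-V/def2-TZVP; the sum with the median, 61.5 kcal/mol, is 0.3 kcal/mol off, within the allowance. This step belongs to the 179 steps counted.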